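To make in `Fc1ccc([C:5]#[N+:8][CH2-:3])cc1.c1cc(C[C:6]#[CH:4])co1>>Fc1ccc([C:5]2=[N:8][CH2:3][CH:4]=[C:6]2Cc2ccoc2)cc1`: the two new bonds C5-C6 and C3-C4; the drawing breaks none. As drawn, from left to right, this step is a 1,3-dipolar cycloaddition of a nitrile ylide to an alkyne. The nitrile ylide `[CH2-:3][N+:8]#[C:5]c1ccc(F)cc1` is a chain of three heavy atoms, C5, N8 and C3. C5 carries a phenyl ring with fluorine para to it, and a triple bond joins C5 to N8, which bears the formal positive charge. C3 is a methylene end, singly bonded to N8, with two hydrogens and the formal negative charge. The alkyne `[CH:4]#[C:6]Cc1ccoc1` has its triple bond between C6 and C4. C4 is the terminal carbon and bears one hydrogen. C6 bears a methylene linker, attached to a furan ring at a carbon beta to the ring oxygen. As drawn, the pairing puts C5, the aryl-bearing end of the ylide, on C6, the substituted alkyne carbon, and the methylene end C3 on the terminal carbon C4. What is new in `Fc1ccc([C:5]2=[N:8][CH2:3][CH:4]=[C:6]2Cc2ccoc2)cc1` is a five-membered ring through C5, N8, C3, C4 and C6, with no formal charges. C6-C4, drawn triple in the alkyne, is drawn double in this ring, and a carbon-nitrogen double bond joins C5 and N8. C3 is now a ring methylene, C4 a ring alkene carbon with one hydrogen, and C5 and C6 each tie their substituent to the ring. Electronic energies in the gas phase, barriers from the separated molecules; both levels on geometries from B3LYP-D3(BJ)/def2-SVP. At M06-2X/def2-TZVP this step's barrier is 7.8 kcal/mol, at ωB97M-V/def2-TZVP 7.2 kcal/mol: a move by -0.6 kcal/mol. Among the 143 steps of its class computed alike the median move is -0.4 kcal/mol; between -0.7 kcal/mol and 0.0 kcal/mol lie eight of ten: this step lies inside that span. The class's median move is small, -0.4 kcal/mol, so it is the allowance that counts; for a next step of this class computed alike, add the class's median to its barrier at M06-2X/def2-TZVP and allow 0.4 kcal/mol either way for the barrier at ωB97M-V/def2-TZVP: the sum lay that near in eight of ten or more of the steps counted. With nothing added this step's barrier at M06-2X/def2-TZVP lies 0.6 kcal/mol from the one at ωB97M-V/def2-TZVP; the class's median brings it to 7.4 kcal/mol, which is 0.2 kcal/mol off: within the allowance. This step is not among the 143 steps counted.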